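Let us start with what sits around the reacting atoms, and draw one case in full, the cyclopentyl member: `[N-:6]=[N+:2]=[O:4].C[C:3](C1CCCC1)=[CH2:8]>>C[C@:3]1(C2CCCC2)[O:4][N:2]=[N:6][CH2:8]1`. On the left stands the three-atom partner `[N-:6]=[N+:2]=[O:4]`, the same in all five members, with O4 at one end, N2 in the middle and N6 at the other end. The alkene partner here is `[CH2:8]=[C:3](C)C1CCCC1`. Its C8 is a bare methylene end, with two hydrogens and no group. Its C3 carries a methyl group and, beside it, the group that varies, here a cyclopentyl ring joined through one of its ring carbons.

Now we write the other four alkenes beneath it: `[CH2:8]=[C:3](C)OC(C)(C)C` for the tert-butoxy member, `[CH2:8]=[C:3](C)C(=O)OC(C)(C)C` for the tert-butoxycarbonyl member, `[CH2:8]=[C:3](C)C(OC)OC` for the dimethoxymethyl member and `[CH2:8]=[C:3](C)C1OCCO1` for the 1,3-dioxolan-2-yl member. In each of them the change stands on C3, directly on a reacting atom, and C8 stays as it is.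

The bond changes as drawn are shared by all five. Two bonds form, O4-C3 and N6-C8, and the two ends of the three-atom partner close onto the two ends of the alkene. C3-C8 drops to a single bond, and O4-N2 drops to a single bond. The reacting atoms make a ring of five atoms at the transition state. We can see that ring in the drawn product of the cyclopentyl member, `C[C@@:3]1(C2CCCC2)[CH2:8][N:6]=[N:2][O:4]1`, where C3 now bears O4, C8, the methyl group and the varied group.

How do we sort the five? Let us sort them by the atom that joins the varied group to C3. In the tert-butoxy member that atom is an oxygen, with the tert-butyl group behind it. In the other four it is a carbon, and these carbons differ. The cyclopentyl member has a ring carbon with carbon and hydrogen around it. The tert-butoxycarbonyl member has a carbonyl carbon, bearing the double-bonded oxygen and the tert-butoxy oxygen. The dimethoxymethyl and 1,3-dioxolan-2-yl members both have a carbon with one hydrogen and two oxygens on it. In the dimethoxymethyl member these oxygens belong to two separate methoxy groups, and in the 1,3-dioxolan-2-yl member a two-carbon bridge ties them into a ring of five atoms.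

Before any number, what would one expect from these drawings alone? The forecaster reasoned that the alkene would act as the nucleophile. It reasoned that the group on C3 would matter chiefly through how well it would stabilise positive charge building there. The forecaster expected the tert-butoxy member to have the lowest barrier because the oxygen on C3 should stabilise that charge with its lone pair. It judged that the cyclopentyl member would come second because its alkyl group should donate without conjugating. The forecaster expected the tert-butoxycarbonyl member in the middle because the ester group should destabilise positive charge at C3, but its conjugation with the alkene should give some stabilisation back. The forecaster argued that the two members with two oxygens one carbon away from C3 would come last because those oxygens should withdraw inductively with no conjugation to compensate. It thought that the 1,3-dioxolan-2-yl member would stand just above the dimethoxymethyl member because its ring should encumber the reacting carbon more.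

Now the calculation. Here the level is ωB97M-V/def2-TZVP//B3LYP-D3(BJ)/def2-SVP in the gas phase, energies are told in electronic energy and a barrier is measured from the separated molecules, save where something else is named. Turning to the five barriers, the blind forecast that the barriers would rise in the order the tert-butoxy member, the cyclopentyl member, the tert-butoxycarbonyl member, the dimethoxymethyl member and the 1,3-dioxolan-2-yl member stays open: the calculation does not settle it: in rising order of the barrier in electronic energy above the separated molecules at ωB97M-V/def2-TZVP//B3LYP-D3(BJ)/def2-SVP in the gas phase: the dimethoxymethyl member, 27.0 kcal/mol, and the cyclopentyl member, 27.1 kcal/mol, and the 1,3-dioxolan-2-yl member, 27.4 kcal/mol, and the tert-butoxy member, 27.5 kcal/mol, and the tert-butoxycarbonyl member, 27.7 kcal/mol, about the same. Across the members we note a range of 0.7 kcal/mol between the lowest and the highest value of the barrier in electronic energy above the separated molecules at ωB97M-V/def2-TZVP//B3LYP-D3(BJ)/def2-SVP in the gas phase in the series. Beside it we write a range of 1.3 kcal/mol between the lowest and the highest value of the barrier in electronic energy above the separated molecules at B3LYP-D3(BJ)/def2-SVP in the gas phase in the series.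

What else changes from member to member? Let us take one quantity at a time, and the reaction energy comes next. In rising order of the reaction energy in electronic energy between the separate, relaxed molecules of the two sides at ωB97M-V/def2-TZVP//B3LYP-D3(BJ)/def2-SVP in the gas phase: the 1,3-dioxolan-2-yl member, -15.7 kcal/mol, and the dimethoxymethyl member, -15.4 kcal/mol, and the cyclopentyl member, -15.0 kcal/mol, and the tert-butoxy member, -14.7 kcal/mol, about the same; the tert-butoxycarbonyl member, -10.5 kcal/mol.

Then a length. O4-C3 closes onto the carbon that holds the varied group, and we ask how long it is at the saddle point. In rising order of the length of O4-C3 at the transition state: the 1,3-dioxolan-2-yl member, 2.12 Å, and the dimethoxymethyl member, 2.12 Å, about the same; the cyclopentyl member, 2.16 Å, and the tert-butoxycarbonyl member, 2.16 Å, about the same; the tert-butoxy member, 2.29 Å. At the methylene end of the forming ring, the optimised structures have N6-C8 at 2.01 Å at the transition state of the cyclopentyl member, N6-C8 at 2.00 Å at the transition state of the 1,3-dioxolan-2-yl member and N6-C8 at 1.99 Å at the transition state of the dimethoxymethyl member. The remaining two have N6-C8 at 1.96 Å at the transition state of the tert-butoxy member and N6-C8 at 1.92 Å at the transition state of the tert-butoxycarbonyl member.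

Lengths are one measure, and we can also ask how evenly the two new bonds change. By bond order is meant the Wiberg bond order in the IAO basis, at B3LYP-D3(BJ)/def2-SVP. On that footing the calculation has a synchronicity of 0.67 at the transition state of the tert-butoxy member, a synchronicity of 0.77 at the transition state of the tert-butoxycarbonyl member and a synchronicity of 0.82 at the transition state of the cyclopentyl member. The remaining two come with a synchronicity of 0.83 at the transition state of the dimethoxymethyl member and a synchronicity of 0.83 at the transition state of the 1,3-dioxolan-2-yl member. Looking at each bond by itself, N6-C8 is further along than O4-C3 at the transition state of the tert-butoxy member, and N6-C8 is further along than O4-C3 at the transition state of the tert-butoxycarbonyl member.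

Last on the board, we ask how far along the path each saddle point sits. On average the two forming bonds stand at 40% of their change in bond order at the transition state of the tert-butoxycarbonyl member, and the transition state of the tert-butoxycarbonyl member is central. On average the two forming bonds stand at 36% of their change in bond order at the transition state of the tert-butoxy member, and the transition state of the tert-butoxy member is early. On average the two forming bonds stand at 38% of their change in bond order at the transition state of the cyclopentyl member, and on average the two forming bonds stand at 39% of their change in bond order at the transition state of the dimethoxymethyl member. On average the two forming bonds stand at 39% of their change in bond order at the transition state of the 1,3-dioxolan-2-yl member. Among these three, the transition state of the cyclopentyl member is early, the transition state of the dimethoxymethyl member is early and the transition state of the 1,3-dioxolan-2-yl member is early.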